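`FC(F)(F)/[CH:8]=[CH:7]/[CH:5]=[CH2:2].CO/[CH:9]=[CH:3]/[N+](=O)[O-]>>CO[C@H:9]1[CH2:2][CH:5]=[CH:7][C@@H:8](C(F)(F)F)[C@@H:3]1[N+](=O)[O-]`

`C/[CH:8]=[CH:7]/[CH:5]=[CH2:2].CO/[CH:9]=[CH:3]/[N+](=O)[O-]>>CO[C@@H:9]1[CH2:2][CH:5]=[CH:7][C@H:8](C)[C@H:3]1[N+](=O)[O-]`

Each of the two reactions drawn here, read from left to right, is a Diels-Alder reaction.

Both reactions use the same dienophile, a two-carbon alkene with a methoxy group on C9 and a nitro group on C3. In both, it meets a butadiene chain running C2, C5, C7, C8. C2 is a plain methylene end. C8, at the other end of the chain, carries one substituent, and that substituent is the one thing changed: the trifluoromethyl member has a trifluoromethyl group on C8, and the methyl member has a methyl group there.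

For a synthetic chemist, the first thing to look at is which bonds are made. In both members, two new carbon-carbon bonds form, C2-C9 and C8-C3. No atom leaves either molecule. C2-C5 and C7-C8 each drop to a single bond, C5-C7 rises to a double bond, and C9-C3 drops to a single bond. The changed group sits directly on C8, an atom that gains a bond.

Each product is a cyclohexene, a six-membered ring of C9, C2, C5, C7, C8 and C3, with its one double bond at C5-C7. The methoxy group stands on C9, the nitro group on the neighbouring C3, and the changed group on C8, the next atom along. These three ring carbons are stereocentres, each drawn with a set configuration.

The numbers compared are barriers at B3LYP-D3(BJ)/def2-SVP in the gas phase; the zero of both barriers is the separated molecules; both kinds of energy are computed on one set of geometries, optimised at B3LYP-D3(BJ)/def2-SVP, with the harmonic frequencies from there; which barrier is the lower is said only for gaps over 1.0 kcal/mol; for the free energies every molecule counts as an ideal gas at 1 atm and 298.15 K; at the saddle point the two molecules move as one: of two molecules' translation and rotation only one molecule's is left, and the free energy counts that loss where the electronic energy does not.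

In electronic energy, the trifluoromethyl member has a barrier of 17.1 kcal/mol and the methyl member one of 13.3 kcal/mol, a gap of 3.8 kcal/mol with the methyl member as the lower.

In free energy the calculation gives 32.2 kcal/mol for the trifluoromethyl member and 28.8 kcal/mol for the methyl member, a gap of 3.4 kcal/mol with the methyl member as the lower.

Between electronic energy and free energy the two barriers move by +15.1 kcal/mol (the trifluoromethyl member) and +15.5 kcal/mol (the methyl member): the gap (the methyl member's barrier less the trifluoromethyl member's) goes from -3.8 kcal/mol to -3.4 kcal/mol and so moves by 0.4 kcal/mol.

Over 3,505 counted pairs, made of 3,749 reactions of this class, the sizes of the moves have these medians: 15.0 kcal/mol for a barrier, 0.3 kcal/mol for a gap; for eight of ten gaps the move is 0.7 kcal/mol or less; where the gap is called in electronic energy, in 2,051 pairs, the order holds in free energy in 1,832, turns in 1 and is too close to call in 218; the count takes in this pair too.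

Should a further pair of this class come up, take the gap in electronic energy as the estimate of the gap in free energy, usually to within 0.7 kcal/mol; a barrier by itself moves by 15.0 kcal/mol in the median, at least twice as far as a gap (0.3 kcal/mol); none of these numbers says how accurate the harmonic treatment is.

For this pair the gap's move is 0.4 kcal/mol: within the 0.7 kcal/mol that covers eight cases of ten; and the order stands: the lower barrier is the methyl member's in electronic energy and in free energy.

How often such an estimate holds was counted on some computed cases of the class; for further cases it may hold less often.

B3LYP-D3(BJ)/def2-SVP puts the electronic barriers too low: on the same geometries ωB97M-V/def2-TZVP gives 25.0 kcal/mol for the trifluoromethyl member and 20.7 kcal/mol for the methyl member.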